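Look at what sits on the reacting atoms in this step: `C/[CH:4]=[N+:2](/C)[O-:1].C[C:7](C)=[S:6]>>C[C@@H:4]1[N:2](C)[O:1][C:7](C)(C)[S:6]1`.

The step drawn here, read from left to right, is a 1,3-dipolar cycloaddition of a nitrone to a thiocarbonyl group.

What do you have on the left? In `C/[CH:4]=[N+:2](/C)[O-:1]`, C4 carries a methyl group and a hydrogen and is double-bonded to N2. N2 bears a methyl group and the formal positive charge, and O1, bonded to N2, bears the formal negative charge. In `C[C:7](C)=[S:6]`, C7 carries two methyl groups and is double-bonded to S6.

And on the right? The product `C[C@@H:4]1[N:2](C)[O:1][C:7](C)(C)[S:6]1` is a saturated five-membered ring with oxygen, nitrogen and sulfur in it. Which bonds are new? C4-S6 forms, and O1-C7 forms. Which are gone? C4-N2 drops to a single bond, and S6-C7 drops to a single bond. The formal charges on N2 and O1 are gone as well. C4 is drawn as a stereocentre, with a defined configuration.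

The energies are electronic, in the gas phase; each reaction energy is taken between the separate, relaxed molecules of the two sides; the geometries come from B3LYP-D3(BJ)/def2-SVP and stay the same at both levels.

For this step the calculation gives a reaction energy of -17.1 kcal/mol at B3LYP/def2-SVP and of -25.9 kcal/mol at B3LYP-D3(BJ)/def2-SVP: a shift of -8.8 kcal/mol.

Among the 40 steps counted for this class, the median shift is -7.9 kcal/mol and eight of ten fall between -9.8 kcal/mol and -6.5 kcal/mol; this step is among those counted and lies inside that span.

For a further step of this class, take 7.9 kcal/mol off the value at B3LYP/def2-SVP, and the result estimates its reaction energy at B3LYP-D3(BJ)/def2-SVP; the margin is 1.9 kcal/mol, as far as that span reaches from the median; that margin is on the change of level alone.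

For this step the rule yields -17.1 kcal/mol less 7.9 kcal/mol, that is -25.0 kcal/mol; the calculation at B3LYP-D3(BJ)/def2-SVP has -25.9 kcal/mol; the difference, 0.9 kcal/mol, is inside the margin.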